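Question: for the step `CC[C@:3]1(C(=O)N(C)C)[CH2:1][C:9](=O)[O:2]1>>CC[C:3](C(=O)N(C)C)=[O:2].O=[C:9]=[CH2:1]`, which bonds change, how high is the barrier, and where along the path does the transition state lie?

In `CC[C@:3]1(C(=O)N(C)C)[CH2:1][C:9](=O)[O:2]1`, C3 carries an ethyl group and a dimethylamide group, and it is bonded to the ring oxygen O2 and to the methylene carbon C1. The remaining ring atom, C9, is the lactone carbonyl carbon: it is joined to C1 on one side and to O2 on the other, and it bears the oxygen outside the ring. C1 has only its two hydrogens outside the ring. The lactone ring of this molecule has four members, and no atom carries a formal charge.

Reading across the arrow, two bonds break, C1-C3 and O2-C9. C1-C9 rises to a double bond, and C3-O2 rises to a double bond. The piece holding C1 and C9 leaves as `C=C=O`, while C3 and O2 stay in `CC[C:3](=[O:2])C(=O)N(C)C`, with the ethyl and dimethylamide groups still on C3. As drawn, from left to right, this step is a [2+2] cycloreversion of a beta-lactone to a ketene and a carbonyl compound.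

What would one expect from these structures alone? The forecaster reasoned that stretching C1-C3 would build cationic character at C3, with support from the ethyl group and from a lone pair on O2. The forecaster argued that negative charge at C1 would spread through C9 into its oxygen, as in an enolate. Both ends of C1-C3 should then be stabilised as that bond lengthens, while stretching O2-C9 would place charge on less comfortable positions. The forecaster concluded that C1-C3 would change before O2-C9. The forecaster reasoned that the two changes would stay linked through a single transition state, with no intermediate between them, so that the path would run in one stage. The forecaster expected an endothermic step, with the new pi systems largely formed before the energy turned over. A late transition state should result. The forecaster thought that a four-membered ring of this kind would lack any orbital-allowed suprafacial pathway, and it judged that this lack would govern the height of the barrier.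

Now to the calculation. Barriers are counted from the minimum at the reactant end of the path; unless something else is named they are given in electronic energy, in the gas phase, at B3LYP-D3(BJ)/def2-SVP. For the ring bonds, bond orders are Wiberg bond orders in the IAO basis and charges are IAO charges.

Start on the climb, with the two ring bonds that break. 26% into the stretch of the path in which the bonds change, the electronic energy at B3LYP-D3(BJ)/def2-SVP in the gas phase stands at 34.7 kcal/mol above the minimum at the reactant end of the path; C1-C3 is 1.91 Å long (bond order 0.79), O2-C9 is 1.45 Å long (0.88).

The next thing to look at is the same pair of bonds at the top of the path. Where does that top lie? The transition state lies at 61% of the stretch of the path in which the bonds change. Look again at the ring there. 61% into the stretch of the path in which the bonds change, the electronic energy at B3LYP-D3(BJ)/def2-SVP in the gas phase stands at 53.3 kcal/mol above the minimum at the reactant end of the path; C1-C3 is 2.29 Å long (bond order 0.33), O2-C9 is 1.75 Å long (0.46). At 61% of that stretch the path is not yet at its end: the energy there lies 27.9 kcal/mol above the minimum at the product end of the path. The calculation finds a reaction energy in electronic energy between the minima at the two ends of the path at B3LYP-D3(BJ)/def2-SVP in the gas phase that comes to 25.4 kcal/mol.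

How high is the barrier, then? The climb to the saddle point comes out as a barrier of 53.3 kcal/mol in electronic energy above the minimum at the reactant end of the path at B3LYP-D3(BJ)/def2-SVP in the gas phase. Beside it stands a barrier of 58.8 kcal/mol in electronic energy above the minimum at the reactant end of the path at ωB97M-V/def2-TZVP//B3LYP-D3(BJ)/def2-SVP in the gas phase. For the height, the blind forecast of 43.0 kcal/mol for the barrier in electronic energy above the minimum at the reactant end of the path at B3LYP-D3(BJ)/def2-SVP in the gas phase was 10.3 kcal/mol too low.

What remains is the character of the saddle point and of the path through it. On the place of the saddle point, the blind forecast that the transition state would be late holds: judged by how far the bond changes have come, the transition state is late. The forecast that the path would run in one stage holds: the path runs in one stage.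

Do the two ring bonds change in one sweep or one after the other? C1-C3 reaches half of its change at 51% of the stretch of the path in which the bonds change, and O2-C9 reaches half of its change at 58% of that stretch. The blind forecast that C1-C3 would change before O2-C9 along the path stays open: the calculation does not settle it.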